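`CC(=O)OC[C:9](=[C:7]=[O:1])[C:2](C)=[O:3].C[C:6]#[CH:8]>>CC(=O)OC[c:9]1[c:7](=[O:1])[cH:8][c:6](C)[o:3][c:2]1C`

`COC[C:9](=[C:7]=[O:1])[C:2](C)=[O:3].C[C:6]#[CH:8]>>COC[c:9]1[c:7](=[O:1])[cH:8][c:6](C)[o:3][c:2]1C`

As drawn, from left to right, either reaction is a [4+2] cycloaddition of an alpha-oxoketene with an alkyne to a 4H-pyran-4-one.

The single change between the two structures lies in the group on C9. In both members a methylene carbon joins C9 to an oxygen atom; that oxygen bears an acetyl group in the acetoxymethyl member and a methyl group in the methoxymethyl member. Each alpha-oxoketene holds a ketene unit of C9, C7 and O1, and C9 also carries the ketone carbon C2, which bears a methyl group and is double-bonded to O3. The partner in both reactions is propyne, whose triple bond joins the methyl-bearing C6 to the terminal carbon C8. Two bonds form, O3-C6 and C7-C8, and no bond breaks. O3-C2 drops to a single bond, C9-C7 drops to a single bond, C2-C9 rises to a double bond, and the triple bond C6-C8 becomes a double bond. C9 forms neither new bond, but it is bonded directly to C7, so the varied group stands next to a reacting atom. Each product has a six-membered ring of O3, C2, C9, C7, C8 and C6, with O1 as the carbonyl oxygen on C7, methyl groups on C2 and C6, and the varied group still on C9.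

Every barrier below is an electronic energy in the gas phase; no structure is optimised anew for either level: the geometries are those of B3LYP-D3(BJ)/def2-SVP; at 1.0 kcal/mol or less a gap counts as too close to call; either member's barrier starts from the separated molecules. At B3LYP-D3(BJ)/def2-SVP, the acetoxymethyl member has a barrier of 18.6 kcal/mol and the methoxymethyl member one of 13.4 kcal/mol; the gap is 5.2 kcal/mol, and the lower barrier is the methoxymethyl member's. At B3LYP-D3(BJ)/def2-TZVP the barrier is 22.1 kcal/mol for the acetoxymethyl member and 17.4 kcal/mol for the methoxymethyl member; the methoxymethyl member's is the lower by 4.7 kcal/mol. From B3LYP-D3(BJ)/def2-SVP to B3LYP-D3(BJ)/def2-TZVP the acetoxymethyl member's barrier moves by +3.5 kcal/mol and the methoxymethyl member's by +4.0 kcal/mol; the gap, the methoxymethyl member's barrier less the acetoxymethyl member's, goes from -5.2 kcal/mol to -4.7 kcal/mol: a move of 0.5 kcal/mol. For the 299 pairs counted in this class, which 216 reactions make up, a single barrier moves by a median of 3.6 kcal/mol, the gap of a pair by a median of 0.3 kcal/mol, signs left aside; eight of ten gaps keep within 0.6 kcal/mol; 196 of the pairs have a gap that is called at B3LYP-D3(BJ)/def2-SVP: at B3LYP-D3(BJ)/def2-TZVP the order is kept in 179 of these, turned round in none and too close to call in 17; this pair is one of those counted. With a further pair of the class in view, take the gap at B3LYP-D3(BJ)/def2-SVP as the estimate of the gap at B3LYP-D3(BJ)/def2-TZVP, usually to within 0.6 kcal/mol; a single barrier is another matter: its median move, 3.6 kcal/mol, is at least twice the gap's, 0.3 kcal/mol; these numbers are on the change of level alone, not on how true either level is. This pair's own move of the gap, 0.5 kcal/mol, lies within the 0.6 kcal/mol of eight in ten; the methoxymethyl member has the lower barrier at B3LYP-D3(BJ)/def2-SVP and at B3LYP-D3(BJ)/def2-TZVP alike: the order holds.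

How often such an estimate holds was counted on some computed cases of the class; for further cases it may hold less often.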